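`FC(F)(F)O[C@@H:8]1[CH2:7][CH:5]=[N:1]1`

The bonds in question are C7-C8, C7-C5, N1-C8 and C5-N1 in `FC(F)(F)O[C@@H:8]1[CH2:7][CH:5]=[N:1]1>>FC(F)(F)O/[CH:8]=[N:1]/[CH:5]=[CH2:7]`. The drawn reactant is a ring of four atoms, and the drawn product is an open chain. C7-C8 breaks, C7-C5 rises to a double bond, N1-C8 rises to a double bond, and C5-N1 drops to a single bond. As drawn, from left to right, this step is a four-electron ring opening of a 1-azetine.

What sits on these atoms? C8 bears one hydrogen and an oxygen that carries the trifluoromethyl group, and it is bonded to N1 and C7. C7 is a methylene between C8 and C5. C5 bears one hydrogen and is the ring carbon double-bonded to N1. Of the ring carbons, only C8 bears a substituent other than hydrogen. In the product, C7 is a methylene end and the oxygen stays on C8.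

Several things have to be known. How far has C7-C8 stretched when the top of the path is reached? Have the other three bonds moved as far in bond order as C7-C8? Do the two carbons of the breaking bond take up charge as they part? And what does the whole change cost?

To fix terms, by bond order is meant the Wiberg bond order in the IAO basis, by charge the IAO charge, at B3LYP-D3(BJ)/def2-SVP.

The calculation has C7-C8 at 1.56 Å at the reactant end of the path and C7-C8 at 2.07 Å at the transition state. In bond order, C7-C8 has covered 46% of the way to its product bond order, with a C7-C8 bond order of 0.55. The other three bonds show a C7-C5 bond order of 1.35, an N1-C8 bond order of 1.31 and a C5-N1 bond order of 1.56. Where on the path does this structure lie? This is a central transition state. Does the path stop at an intermediate on the way? The path has a single stage.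

Now the charges on the two carbons of the breaking bond. The methylene carbon has -0.31 e on C7 at the reactant end of the path and -0.36 e on C7 at the transition state. The carbon bearing the oxygen has 0.19 e on C8 at the reactant end of the path and 0.20 e on C8 at the transition state.

That leaves the cost, and a word on how it is counted: energies are given in free energy (harmonic, 1 atm) at PBE0-D3(BJ)/def2-SVP//B3LYP-D3(BJ)/def2-SVP in the gas phase, unless something else is named, and a barrier is counted from the minimum at the reactant end of the path. The climb comes out as a 25.7 kcal/mol barrier in free energy (harmonic, 1 atm) above the minimum at the reactant end of the path at PBE0-D3(BJ)/def2-SVP//B3LYP-D3(BJ)/def2-SVP in the gas phase. Where does the step end, once the ring is open? The open chain stands at a reaction energy of -10.0 kcal/mol in free energy (harmonic, 1 atm) between the minima at the two ends of the path at PBE0-D3(BJ)/def2-SVP//B3LYP-D3(BJ)/def2-SVP in the gas phase.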